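The reaction as drawn is `C[CH:9](C)[CH2:1][C:8](=O)C=O>>C[C:9](C)=[CH2:1].O=C[CH:8]=O`: in the reactant, C9 bears two methyl groups and the hydrogen H9, its neighbour C1 is a methylene carbon, and C8, bonded to C1, is a ketone carbon that carries an aldehyde group. This step is classed by the bonds that change in it: a carbon-hydrogen bond forms, a carbon-carbon bond breaks, a carbon-hydrogen bond breaks and a carbon-carbon single bond becomes a double bond; the other members are steps that start from one molecule, taken from two public data sets and computed anew, that share this pattern. The class takes in which changing bonds share an atom and leaves out all else in a structure; in size the members go up to 10 non-hydrogen atoms.

The reactant is an open-chain keto aldehyde of six carbon atoms and two oxygen atoms, with its two carbonyl groups adjacent and its branch at C9. H9 is the only hydrogen on C9, and C8 carries no hydrogen as drawn; the three substituents of C8 are C1, the ketone oxygen and the aldehyde carbon. In this step H9 is transferred from C9 to C8: the C9-H9 bond breaks and the C8-H9 bond forms. The C1-C8 bond breaks as well, which divides the chain into two molecules, and C9-C1 rises to a double bond. At the saddle point, H9, C9, C1 and C8 make up a ring of four atoms. One product is isobutene, whose new double bond joins C9, with its two methyl groups, to the methylene end C1. The other is glyoxal, in which the former H9 now sits on C8, making C8 a second aldehyde carbon.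

One level throughout, B3LYP-D3(BJ)/def2-SVP, gas phase, geometries and harmonic frequencies included; in this class one molecule passes through the saddle point; each barrier is taken from the minimum at the reactant end of the path. A barrier with zero-point energy is the electronic barrier plus the change in the energy that vibrations retain at absolute zero. This step has an electronic barrier of 64.2 kcal/mol; with zero-point energy it stands at 60.5 kcal/mol: a correction of -3.7 kcal/mol. Among 270 steps of this class the correction runs from -5.7 kcal/mol to -2.9 kcal/mol in four cases of five, with -3.7 kcal/mol as its median; the step told here lies inside that range. An estimate for a further step of the class: its electronic barrier with 3.7 kcal/mol taken off, give or take 2.0 kcal/mol; at least four counted steps in five bear that out. Applied here the rule yields 60.5 kcal/mol, the calculation 60.5 kcal/mol; that leaves 0.0 kcal/mol, which is inside the margin.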